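`CC[N:2]=[N+:3]=[N-:8].c1cc([C:4]#[CH:5])co1`

An ethyl group sits on N2 at one end of the azide, and N8 at the other end is a bare terminal nitrogen. On the alkyne, C4 carries a furan ring, while C5 carries only a hydrogen. The step as drawn is `CC[N:2]=[N+:3]=[N-:8].c1cc([C:4]#[CH:5])co1>>CC[n:2]1[n:3][n:8][c:4](-c2ccoc2)[cH:5]1`. The step drawn here, read from left to right, is a 1,3-dipolar cycloaddition of an azide to an alkyne. The new bonds are N2-C5 and N8-C4.

How hard should this be, and how much should it pay? The forecaster reasoned that neither partner carried an electron-withdrawing group to narrow the frontier-orbital gap. The forecaster expected the cost of bending the straight azide and alkyne into the ring of the transition state to weigh heaviest on the barrier. The forecaster judged that trading an alkyne pi bond and an azide pi bond for two new sigma bonds and a triazole ring should pay off in energy, and that conjugation with the furan ring should add to the gain.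

Now for the height of the climb. For what comes next, unless something else is named, barriers are counted from the separated molecules and given in electronic energy, in the gas phase, at ωB97M-V/def2-TZVP//B3LYP-D3(BJ)/def2-SVP. The calculation finds a barrier that comes to 19.7 kcal/mol in electronic energy above the separated molecules at ωB97M-V/def2-TZVP//B3LYP-D3(BJ)/def2-SVP in the gas phase. The blind forecast of 23.0 kcal/mol for the barrier in electronic energy above the separated molecules at ωB97M-V/def2-TZVP//B3LYP-D3(BJ)/def2-SVP in the gas phase came out 3.3 kcal/mol too high.

The same saddle point can be quoted in other kinds of energy. Zero-point energy comes in first, with a barrier that comes to 20.4 kcal/mol in electronic energy with zero-point energy above the separated molecules at ωB97M-V/def2-TZVP//B3LYP-D3(BJ)/def2-SVP in the gas phase. Enthalpy comes next, with a barrier that comes to 20.1 kcal/mol in enthalpy above the separated molecules at ωB97M-V/def2-TZVP//B3LYP-D3(BJ)/def2-SVP in the gas phase. Free energy then shows a barrier that comes to 32.2 kcal/mol in free energy (harmonic, 1 atm) above the separated molecules at ωB97M-V/def2-TZVP//B3LYP-D3(BJ)/def2-SVP in the gas phase. The low-mode treatment shows a barrier that comes to 33.3 kcal/mol in free energy (low modes after Grimme, 1 atm) above the separated molecules at ωB97M-V/def2-TZVP//B3LYP-D3(BJ)/def2-SVP in the gas phase.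

A standard state says at what pressure or concentration each molecule is taken to stand when its free energy is counted, and for a dissolved molecule that is a set molar concentration. On that footing the calculation has a barrier that comes to 30.3 kcal/mol in free energy (harmonic, 1 M) above the separated molecules at ωB97M-V/def2-TZVP//B3LYP-D3(BJ)/def2-SVP in the gas phase. The companion figure is a barrier that comes to 31.4 kcal/mol in free energy (low modes after Grimme, 1 M) above the separated molecules at ωB97M-V/def2-TZVP//B3LYP-D3(BJ)/def2-SVP in the gas phase.

Now hold the structures fixed and change only the method used for the energy. On the geometries optimised at B3LYP-D3(BJ)/def2-SVP, the saddle point's and those of the minima on both sides, the barrier in electronic energy above the separated molecules in the gas phase comes to 14.2 kcal/mol at B3LYP-D3(BJ)/def2-SVP, 22.2 kcal/mol at M06-2X/def2-TZVP, 17.4 kcal/mol at PBE0-D3(BJ)/def2-TZVP and 19.7 kcal/mol at ωB97M-V/def2-TZVP. Two of these methods can be read as a step away from the method of the geometry. Set against B3LYP-D3(BJ)/def2-SVP, M06-2X/def2-TZVP//B3LYP-D3(BJ)/def2-SVP raises the barrier, counted from the separated molecules, by 8.0 kcal/mol; both barriers are in electronic energy in the gas phase. Set against B3LYP-D3(BJ)/def2-SVP, PBE0-D3(BJ)/def2-TZVP//B3LYP-D3(BJ)/def2-SVP raises the barrier, counted from the separated molecules, by 3.2 kcal/mol; both barriers are in electronic energy in the gas phase.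

Last comes a surrounding solvent, two of them, each in two models. At B3LYP-D3(BJ)/def2-SVP, in electronic energy, a conductor-like polarizable continuum model of acetonitrile in place of the gas phase raises the barrier, counted from the separated molecules, by 1.8 kcal/mol. At B3LYP-D3(BJ)/def2-SVP, in electronic energy, the SMD (solvation model based on density) continuum model of acetonitrile in place of the gas phase moves the barrier, counted from the separated molecules, by 0.5 kcal/mol: the two values count as about the same. The second solvent gets the same pair of models. At B3LYP-D3(BJ)/def2-SVP, in electronic energy, a conductor-like polarizable continuum model of toluene in place of the gas phase raises the barrier, counted from the separated molecules, by 1.1 kcal/mol. At B3LYP-D3(BJ)/def2-SVP, in electronic energy, the SMD (solvation model based on density) continuum model of toluene in place of the gas phase moves the barrier, counted from the separated molecules, by 0.2 kcal/mol: the two values count as about the same.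

That leaves where the step leads. The path ends with a reaction energy that comes to -69.6 kcal/mol in electronic energy between the minima at the two ends of the path at B3LYP-D3(BJ)/def2-SVP in the gas phase. The path also has a reaction energy that comes to -71.5 kcal/mol in electronic energy between the minima at the two ends of the path at ωB97M-V/def2-TZVP//B3LYP-D3(BJ)/def2-SVP in the gas phase. The separated molecules have a reaction energy that comes to -75.5 kcal/mol in electronic energy between the separate, relaxed molecules of the two sides at ωB97M-V/def2-TZVP//B3LYP-D3(BJ)/def2-SVP in the gas phase. The blind forecast of -65.0 kcal/mol for the reaction energy in electronic energy between the separate, relaxed molecules of the two sides at ωB97M-V/def2-TZVP//B3LYP-D3(BJ)/def2-SVP in the gas phase came out 10.5 kcal/mol too high.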